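Exam question: how high is the barrier of the step below at each level of theory used, and how far does each level differ from the level at which the geometries were found?

Reading the reaction as drawn, `CS(=O)(=O)/[CH:4]=[CH:1]/[CH:2]=[CH2:5].Clc1ccccc1[CH:6]=[O:3]>>CS(=O)(=O)[C@H:4]1[CH:1]=[CH:2][CH2:5][O:3][C@@H:6]1c1ccccc1Cl`, the methylsulfonyl group sits on C4. C4 is doubly bonded to C1, C1 is joined to C2, and C2 is doubly bonded to C5, a methylene end. In the other molecule, C6 carries the chlorophenyl ring, with chlorine on the ring carbon next to the point of attachment, and C6 is doubly bonded to O3. In the drawn product, C4-C6 and C5-O3 are the two new bonds, and they close a six-membered ring of C4, C1, C2, C5, O3 and C6. C1-C2 rises to a double bond, C4-C1 drops to a single bond, C2-C5 drops to a single bond and C6-O3 drops to a single bond.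

As drawn, from left to right, this step is a hetero-Diels-Alder reaction of a diene with a heterodienophile.

At the saddle point the reacting atoms form a ring of six atoms, and its shape is exo. That saddle point and the minima on both sides were optimised at B3LYP-D3(BJ)/def2-SVP, and every other level is a single-point energy on those geometries. How high is the saddle point at each level? How far does each single-point level stand from the level of the geometries? What is the reaction energy at each?

Unless something else is named, barriers are counted from the separated molecules and given in electronic energy, in the gas phase, at B3LYP-D3(BJ)/def2-SVP.

The shifts come before the barriers. Two of the single-point levels share a functional and differ in basis set, and the third has a functional of its own; they are taken in that order. For the first of them, with B3LYP-D3(BJ)/def2-SVP as the reference, M06-2X/6-311+G(d,p)//B3LYP-D3(BJ)/def2-SVP gives a barrier, counted from the separated molecules, that is 5.6 kcal/mol higher, in electronic energy in the gas phase. Next, with B3LYP-D3(BJ)/def2-SVP as the reference, M06-2X/def2-TZVP//B3LYP-D3(BJ)/def2-SVP gives a barrier, counted from the separated molecules, that is 8.1 kcal/mol higher, in electronic energy in the gas phase. For the last of the three, with B3LYP-D3(BJ)/def2-SVP as the reference, ωB97X-D/def2-TZVP//B3LYP-D3(BJ)/def2-SVP gives a barrier, counted from the separated molecules, that is 11.7 kcal/mol higher, in electronic energy in the gas phase.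

Now the barriers themselves, beginning with the reference. The calculation has a barrier of 17.9 kcal/mol in electronic energy above the separated molecules at B3LYP-D3(BJ)/def2-SVP in the gas phase. The first single-point level gives a barrier of 23.5 kcal/mol in electronic energy above the separated molecules at M06-2X/6-311+G(d,p)//B3LYP-D3(BJ)/def2-SVP in the gas phase. The second brings a barrier of 26.0 kcal/mol in electronic energy above the separated molecules at M06-2X/def2-TZVP//B3LYP-D3(BJ)/def2-SVP in the gas phase. The third arrives at a barrier of 29.6 kcal/mol in electronic energy above the separated molecules at ωB97X-D/def2-TZVP//B3LYP-D3(BJ)/def2-SVP in the gas phase.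

The two ends of the step remain, in the same order of levels. Between reactants and product, the reference level has a reaction energy of -28.1 kcal/mol in electronic energy between the separate, relaxed molecules of the two sides at B3LYP-D3(BJ)/def2-SVP in the gas phase. The first single-point level gives a reaction energy of -29.6 kcal/mol in electronic energy between the separate, relaxed molecules of the two sides at M06-2X/6-311+G(d,p)//B3LYP-D3(BJ)/def2-SVP in the gas phase. The second brings a reaction energy of -26.5 kcal/mol in electronic energy between the separate, relaxed molecules of the two sides at M06-2X/def2-TZVP//B3LYP-D3(BJ)/def2-SVP in the gas phase. The third arrives at a reaction energy of -24.3 kcal/mol in electronic energy between the separate, relaxed molecules of the two sides at ωB97X-D/def2-TZVP//B3LYP-D3(BJ)/def2-SVP in the gas phase.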